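Question: how does `CCCN(N)C(N)=O` expel ethane in one step, where along the path does the transition state lie, and how high is the barrier?

Start with the structures as drawn. In `C[CH2:2][CH2:1][N:6](N)C(N)=O` the carbon C1 is the methylene carbon of the propyl chain that sits on the nitrogen N6. That nitrogen also carries an amino group and the carbonyl carbon of a carbamoyl group. On its other side C1 is bonded to C2, the middle carbon of the chain, which bears the terminal methyl group. H1 is one of the hydrogens on C1. The products are `[H]/[C-:1]=[N+:6](\N)C(N)=O` and `C[CH3:2]`. Reading one side against the other, C1-C2 breaks, C1-H1 breaks, and C2-H1 forms. C2 leaves with its methyl group and H1 as ethane. C1 keeps one hydrogen and N6, and it is drawn with a negative formal charge next to a positive one on N6. The atoms C1, C2 and H1 form a three-membered ring at the saddle point, while N6 stands outside that ring.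

What would one expect from the structures alone? The forecaster reasoned that two strong bonds are given up for only one new bond, so that the cost should be heavy. It reasoned that nothing assists the departure of the alkane, so the barrier should lie among those of the hardest closed-shell rearrangements; that premise is mistaken, since the lone pair on N6 can help by donating to C1. For the sequence the forecaster thought backward from the reverse reaction, the insertion of the divalent carbon into a bond of ethane. It reasoned that the carbon-carbon bond should lengthen in a stretching phase of its own, and that the hydrogen would swing over only then. Within that transfer the bond from H1 to C1 was expected to loosen before the bond from H1 to C2 is made. The forecaster concluded that the path would run in two stages around one saddle. It expected a late transition state, because the reaction should cost so much energy.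

Now follow the calculated path from the reactant end. Two conventions are needed: bond orders are Wiberg bond orders in the IAO basis, and barriers are counted from the minimum at the reactant end of the path; unless something else is named they are given in electronic energy, in the gas phase, at B3LYP-D3(BJ)/def2-SVP. The place to look is the triangle of C1, C2 and H1 at the top of the profile: at 33% of the stretch of the path in which the bonds change the electronic energy at B3LYP-D3(BJ)/def2-SVP in the gas phase is 74.5 kcal/mol above the minimum at the reactant end of the path, with C2-H1 at 1.42 Å (bond order 0.31), C1-H1 at 1.20 Å (0.63), C1-C2 at 2.24 Å (0.53). As to where that summit stands, the blind forecast that the transition state would be late does not hold: judged by how far the bond changes have come, the transition state is early. On the relation between the carbon-carbon bond and the new bond to hydrogen there, at the transition state, C1-C2 is further along than C2-H1.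

The height of the climb is a barrier in electronic energy above the minimum at the reactant end of the path at B3LYP-D3(BJ)/def2-SVP in the gas phase that comes to 74.5 kcal/mol. With the second functional on the same geometries, the result is a barrier in electronic energy above the minimum at the reactant end of the path at ωB97M-V/def2-TZVP//B3LYP-D3(BJ)/def2-SVP in the gas phase that comes to 79.0 kcal/mol. The blind forecast of 78.0 kcal/mol for the barrier in electronic energy above the minimum at the reactant end of the path at B3LYP-D3(BJ)/def2-SVP in the gas phase lies 3.5 kcal/mol over the calculated value.

Beyond the summit the thing to watch is how H1 settles on C2 while ethane moves away from C1: at 77% of the stretch of the path in which the bonds change the electronic energy at B3LYP-D3(BJ)/def2-SVP in the gas phase is 59.8 kcal/mol above the minimum at the reactant end of the path, with C2-H1 at 1.11 Å (bond order 0.85), C1-H1 at 1.77 Å (0.11), C1-C2 at 2.61 Å (0.10). Concerning the form of the path as a whole, the blind forecast that the path would run in two stages does not hold: the path has a single stage. For the two bonds to H1, the forecast that C1-H1 would change before C2-H1 along the path stays open: the calculation does not settle it.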